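`C[NH:2][CH2:3][CH:7]=O`

The ring to keep in mind: N2, C3, C7 and H2, the four reacting atoms at the saddle point of `C[NH:2][CH2:3][CH:7]=O>>C[N:2]=[CH2:3].O=[CH2:7]`. The steps of one class all share one pattern of changing bonds between the same elements; in this step a carbon-hydrogen bond forms, a carbon-carbon bond breaks, a hydrogen-nitrogen bond breaks and a carbon-nitrogen single bond becomes a double bond; the members are steps that start from one molecule, taken from two public data sets and computed anew. The sorting looks at the changing bonds and at which of them share an atom, at nothing beyond in the molecule; the members hold up to 9 non-hydrogen atoms.

Reactant: `C[NH:2][CH2:3][CH:7]=O`, one molecule with five non-hydrogen atoms, a secondary amine and an aldehyde joined through a single methylene carbon. N2 is the amine nitrogen; it bears a methyl group, H2 and C3. C3 is that methylene carbon, with two hydrogens of its own, bonded to N2 on one side and to C7 on the other. C7 is the aldehyde carbon: it bears the oxygen through a double bond, one hydrogen and C3. H2 starts on N2, and C7, its new partner, stands two bonds away along the chain through C3. No atom carries a formal charge in any of the three structures. The changes, by label: N2-H2 breaks, C3-C7 breaks and C7-H2 forms, while C3-N2 rises to a double bond. The one molecule splits in two. What is new: `[CH2:3]=[N:2]C` holds the double bond C3-N2, with N2 bearing the methyl group and no hydrogen, and `[CH2:7]=O`, formaldehyde, has C7 bearing the former H2 as its second hydrogen.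

The two barriers told here count from the minimum at the reactant end of the path; in this class one molecule passes through the saddle point; all at B3LYP-D3(BJ)/def2-SVP, geometries and harmonic frequencies too, as an ideal gas at 298.15 K and 1 atm. To the electronic barrier are added the changes in zero-point energy and thermal enthalpy and the entropy term, which is minus the temperature times the change in entropy. This step's barrier goes from 79.1 kcal/mol in electronic energy to 76.6 kcal/mol in free energy: by -2.5 kcal/mol. Among 163 steps of this class the correction runs from -7.4 kcal/mol to -3.5 kcal/mol in four cases of five, with -5.2 kcal/mol as its median; the step told here lies over that range. An estimate for a further step of the class: its electronic barrier with 5.2 kcal/mol taken off, give or take 2.2 kcal/mol; at least four counted steps in five bear that out. Here: 73.9 kcal/mol with the median correction, 76.6 kcal/mol by the calculation: 2.7 kcal/mol apart, outside the margin.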